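`CC(=O)N(C)c1ccc[c:6]([N+:4]#[C-:1])c1`

The ring carbon C6 bears the reacting group in `CC(=O)N(C)c1ccc[c:6]([N+:4]#[C-:1])c1>>CC(=O)N(C)c1ccc[c:6]([C:1]#[N:4])c1`: on the left of the arrow N4 is bonded to C6, and C1 is the terminal atom of that group. As drawn, from left to right, this step is a rearrangement of an isocyanide to a nitrile.

The reactant is a benzene ring with two substituents: the isocyano group at C6 and, across one intervening ring carbon, an amide nitrogen that carries a methyl group and an acetyl group. Each of the two ring neighbours of C6 bears a hydrogen atom, and one of these neighbours is the ring carbon between the two substituents. Within the isocyano group a triple bond joins N4 and C1, with a formal positive charge on N4 and a formal negative charge on C1. The product is the nitrile isomer, with a cyano group at C6. Its drawing has one new bond, C6-C1, and C6-N4 is lost. In the cyano group C1 is bonded to the ring carbon and N4 is the terminal atom, and both atoms are formally neutral.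

The comparison is of electronic energies in the gas phase; only the level of the energy changes: the geometries are those of B3LYP-D3(BJ)/def2-SVP; reaction energies are differences between the reactant and the product, each at its lowest located minimum. This step's reaction energy reads -19.2 kcal/mol at B3LYP-D3(BJ)/def2-SVP and -19.6 kcal/mol at ωB97M-V/def2-TZVP, a shift of -0.4 kcal/mol. In this class, with 192 steps counted, the same change of level shifts the reaction energy by -0.5 kcal/mol in the median, by -0.6 kcal/mol to -0.3 kcal/mol in eight of ten; among those counted, this step lies inside that span. Given a further step of the class, take 0.5 kcal/mol off the value at B3LYP-D3(BJ)/def2-SVP, and the result estimates its reaction energy at ωB97M-V/def2-TZVP, with a margin of 0.2 kcal/mol, as far as that span reaches from the median; it is the shift's spread that the margin measures: how near either level comes to the true value is another matter. Worked on this step, -19.2 kcal/mol less 0.5 kcal/mol makes -19.7 kcal/mol, against -19.6 kcal/mol at ωB97M-V/def2-TZVP, 0.1 kcal/mol away, inside the margin.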